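In `CC(=O)O/[CH:9]=[CH:5]/[CH:8]=[CH2:6].C[C:3](c1ccco1)=[S:4]>>CC(=O)O[C@@H:9]1[CH:5]=[CH:8][CH2:6][S:4][C@:3]1(C)c1ccco1`, the bonds to be made are C9-C3, which forms between one end of the diene and the thiocarbonyl carbon, and C6-S4, which forms between the other end and sulfur; to be given up are three double bonds: C3-S4 drops to a single bond, C9-C5 drops to a single bond and C8-C6 drops to a single bond, while C5-C8 rises to a double bond. The step drawn here, read from left to right, is a hetero-Diels-Alder reaction of a diene with a thiocarbonyl compound. The diene `[CH2:6]=[CH:8]/[CH:5]=[CH:9]/OC(C)=O` is an open chain of four carbons, C9, C5, C8 and C6, with a double bond at each end and the single bond C5-C8 between them. Its terminus C9 carries one hydrogen and the oxygen of an acetoxy group. Its other terminus, C6, is an unsubstituted methylene end. The thiocarbonyl partner `C[C:3](=[S:4])c1ccco1` is a thioketone: C3 carries a methyl group and a furan ring, attached through the ring carbon next to the ring oxygen, and S4 is a terminal sulfur. The product `CC(=O)O[C@@H:9]1[CH:5]=[CH:8][CH2:6][S:4][C@:3]1(C)c1ccco1` is a six-membered ring of C9, C5, C8, C6, S4 and C3, with one sulfur atom and the double bond C5-C8. In it C9 is a stereocentre bearing the acetoxy group and a hydrogen, and C3 is a quaternary stereocentre bearing the methyl group and the furan ring. Barriers from the separated molecules, in electronic energy, in the gas phase, on geometries optimised at B3LYP-D3(BJ)/def2-SVP. This step's numbers are for its endo transition state. From B3LYP/def2-SVP to B3LYP-D3(BJ)/def2-SVP this step's barrier goes from 22.7 kcal/mol to 7.0 kcal/mol: by -15.7 kcal/mol. The moves of 148 steps computed alike in its class have the median -12.4 kcal/mol; eight of ten of those steps lie between -14.7 kcal/mol and -9.6 kcal/mol: this step lies under the lower end of that span. For a next step computed alike, put the B3LYP-D3(BJ)/def2-SVP barrier at the B3LYP/def2-SVP barrier plus the class's median, allowance 2.8 kcal/mol: of the steps counted, eight of ten or more bear that out. Before anything is added, this step's two barriers stand 15.7 kcal/mol apart; the sum with the median, 10.3 kcal/mol, is 3.3 kcal/mol off, outside the allowance. This step is itself among the 148 steps counted. This step's barrier is better taken from ωB97M-V/def2-TZVP, which on the same geometries gives 15.1 kcal/mol.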